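`CC(C)O/[CH:2]=[CH:5]\[CH2:6][O:7][C:9]#[N:8]>>CC(C)O[C@@H:2]([CH:5]=[CH2:6])[N:8]=[C:9]=[O:7]`

`CCOC(=O)/[CH:2]=[CH:5]\[CH2:6][O:7][C:9]#[N:8]>>CCOC(=O)[C@H:2]([CH:5]=[CH2:6])[N:8]=[C:9]=[O:7]`

The pair shown is made of two reactions of a single class: from left to right as drawn, a [3,3]-sigmatropic rearrangement of an allylic cyanate or thiocyanate to an isocyanate or isothiocyanate each time.

Both reactions start from the same working part on the left-hand side: a three-carbon allyl chain C2, C5, C6 with its double bond between C2 and C5, and on C6 the oxygen O7, which carries the cyano group, C9 triple-bonded to N8. On the right-hand side of each stands an isocyanate, its nitrogen N8 attached to C2, and C2 also carries a vinyl group made of C5 and C6. The new bond is N8-C2. The bond that is gone is O7-C6. Other bonds change as drawn, in the same way for both reactions. C5-C2 drops to a single bond. C6-C5 rises to a double bond. C9-O7 rises to a double bond. N8-C9 goes from a triple bond to a double bond. What differs from one reaction to the other is the group on C2. The isopropoxy member has an isopropyl group joined through an oxygen atom to C2. The ethoxycarbonyl member has an ester group joined through its carbonyl carbon to C2. On each side of both reactions that group stands directly on C2, an atom whose bonds change: on the left-hand side C2 is an alkene carbon, and on the right-hand side it is the carbon holding N8.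

Right-hand side less left-hand side, taken between the reactant and the product, each at its lowest located minimum: that is either member's reaction energy; the four numbers rest on the structures optimised in the gas phase; what is compared throughout is the electronic reaction energy at B3LYP-D3(BJ)/def2-SVP; two reaction energies within 1.0 kcal/mol of each other are too close to call; otherwise the more negative one is named as the lower. In the gas phase the isopropoxy member shows a reaction energy of -25.0 kcal/mol, the ethoxycarbonyl member one of -28.6 kcal/mol; the two differ by 3.6 kcal/mol, with the ethoxycarbonyl member the lower. Taken in a conductor-like polarizable continuum model of acetonitrile, the reaction energy is -21.7 kcal/mol in the isopropoxy member's case and -26.4 kcal/mol in the ethoxycarbonyl member's; the two differ by 4.7 kcal/mol, with the ethoxycarbonyl member the lower. Subtracting the isopropoxy member's reaction energy from the ethoxycarbonyl member's gives the energy of a formal exchange: the ethoxycarbonyl member's reaction forwards, the isopropoxy member's backwards. The step from the gas phase to the conductor-like model of acetonitrile changes the reaction energy of the isopropoxy member by +3.3 kcal/mol and that of the ethoxycarbonyl member by +2.2 kcal/mol; that takes the difference from -3.6 kcal/mol to -4.7 kcal/mol: a change of 1.1 kcal/mol. For this class the count runs over 205 pairs, which draw on 147 reactions: a pair's difference changes by a median of 0.5 kcal/mol, against 2.8 kcal/mol for a reaction energy alone, both as sizes; in eight pairs out of ten the change is 1.0 kcal/mol or less; for the 151 pairs that can be ranked in the gas phase, the ranking in the conductor-like model of acetonitrile is the same in 136, reversed in none and too close to call in 15; this pair is part of that count. In the case of one more pair from this class, the difference in the gas phase serves as the estimate in the conductor-like model of acetonitrile, to within 1.0 kcal/mol eight times out of ten; the lower member stays the lower in 136 of 151 pairs that can be ranked; the 0.5 kcal/mol of a difference compares with 2.8 kcal/mol for a reaction energy on its own: at least double; whether the continuum model is right in itself, these counts do not say. For this pair the rule is off by 1.1 kcal/mol, a miss outside the 1.0 kcal/mol that covers eight pairs in ten; and the ethoxycarbonyl member keeps the lower reaction energy from the gas phase to the conductor-like model of acetonitrile.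

How often such an estimate holds was counted on some computed cases of the class; for further cases it may hold less often.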